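Two bonds have to be made in `C=C[N:2]=[N+:4]=[N-:9].c1cc([C:8]#[CH:6])co1>>C=C[n:2]1[n:4][n:9][cH:6][c:8]1-c1ccoc1`: N2-C8 forms and N9-C6 forms, and as drawn none breaks. As drawn, from left to right, this step is a 1,3-dipolar cycloaddition of an azide to an alkyne. Read the labels and you see which atom meets which. N2 is the azide nitrogen that carries the vinyl group, and N9 is the terminal nitrogen of the azide. C8 is the alkyne carbon that carries the furan ring, and C6 is the alkyne carbon that carries hydrogen. So what do you get? A five-membered ring of N2, N4, N9, C6 and C8, with the vinyl group on N2 and the furan ring on C8, two neighbouring ring atoms.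

The saddle point and the minima on both sides of it were optimised at B3LYP-D3(BJ)/def2-SVP, and every other level you meet in this case is a single point on those geometries. Two questions are open. How high is the barrier of this step? And how far does that number differ from one level to the next? The setting, unless another is named: electronic energy, B3LYP-D3(BJ)/def2-SVP, the gas phase, with a barrier measured from the separated molecules.

Take the shifts, one level at a time, and keep the barriers themselves for a moment. Where does the first single point stand? From B3LYP-D3(BJ)/def2-SVP to B3LYP/6-31G(d)//B3LYP-D3(BJ)/def2-SVP the barrier, counted from the separated molecules, rises by 4.3 kcal/mol; both barriers are in electronic energy in the gas phase. Now take the dispersion term on its own: at B3LYP-D3(BJ)/def2-SVP, in electronic energy, the D3(BJ) dispersion term lowers the barrier, counted from the separated molecules, by 5.9 kcal/mol. And the next name in the row? From B3LYP-D3(BJ)/def2-SVP to M06-2X/6-31G(d)//B3LYP-D3(BJ)/def2-SVP the barrier, counted from the separated molecules, rises by 4.4 kcal/mol; both barriers are in electronic energy in the gas phase. What about the one after it? From B3LYP-D3(BJ)/def2-SVP to PBE0-D3(BJ)/def2-SVP//B3LYP-D3(BJ)/def2-SVP the barrier, counted from the separated molecules, moves by 0.1 kcal/mol: the two values count as about the same; both barriers are in electronic energy in the gas phase. And the last level? From B3LYP-D3(BJ)/def2-SVP to ωB97X-D/6-311+G(d,p)//B3LYP-D3(BJ)/def2-SVP the barrier, counted from the separated molecules, rises by 5.9 kcal/mol; both barriers are in electronic energy in the gas phase.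

How high, then, is the barrier itself? The calculation gives a barrier that comes to 13.8 kcal/mol above the separated molecules, in electronic energy at B3LYP-D3(BJ)/def2-SVP in the gas phase. In the order of the shifts, the first single point comes out with a barrier that comes to 18.1 kcal/mol above the separated molecules, in electronic energy at B3LYP/6-31G(d)//B3LYP-D3(BJ)/def2-SVP in the gas phase. Beside it stands a barrier that comes to 19.7 kcal/mol above the separated molecules, in electronic energy at B3LYP/def2-SVP//B3LYP-D3(BJ)/def2-SVP in the gas phase. Next you have a barrier that comes to 18.2 kcal/mol above the separated molecules, in electronic energy at M06-2X/6-31G(d)//B3LYP-D3(BJ)/def2-SVP in the gas phase. Then comes a barrier that comes to 13.7 kcal/mol above the separated molecules, in electronic energy at PBE0-D3(BJ)/def2-SVP//B3LYP-D3(BJ)/def2-SVP in the gas phase. The row closes with a barrier that comes to 19.7 kcal/mol above the separated molecules, in electronic energy at ωB97X-D/6-311+G(d,p)//B3LYP-D3(BJ)/def2-SVP in the gas phase.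

Now the reaction energies, in the same order of levels. The computed row opens with a -70.3 kcal/mol reaction energy between the separate, relaxed molecules of the two sides, in electronic energy at B3LYP-D3(BJ)/def2-SVP in the gas phase. Then comes a -66.4 kcal/mol reaction energy between the separate, relaxed molecules of the two sides, in electronic energy at B3LYP/6-31G(d)//B3LYP-D3(BJ)/def2-SVP in the gas phase. Beside it stands a -64.0 kcal/mol reaction energy between the separate, relaxed molecules of the two sides, in electronic energy at B3LYP/def2-SVP//B3LYP-D3(BJ)/def2-SVP in the gas phase. Next you have a -75.9 kcal/mol reaction energy between the separate, relaxed molecules of the two sides, in electronic energy at M06-2X/6-31G(d)//B3LYP-D3(BJ)/def2-SVP in the gas phase. Then you reach a -79.4 kcal/mol reaction energy between the separate, relaxed molecules of the two sides, in electronic energy at PBE0-D3(BJ)/def2-SVP//B3LYP-D3(BJ)/def2-SVP in the gas phase. The row ends with a -71.5 kcal/mol reaction energy between the separate, relaxed molecules of the two sides, in electronic energy at ωB97X-D/6-311+G(d,p)//B3LYP-D3(BJ)/def2-SVP in the gas phase.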